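Take the amino member as drawn: `C[C:8](=O)[N:4](N)[C:9](C)=[O:2]>>C[C:8](=O)[O:2]/[C:9](C)=[N:4]/N`. What sits on N4? You find two acetyl groups and an amino group, and N4 is bonded to a second nitrogen. Now look at the partner, `C[C:9](=[O:2])[N:4](C)[C:8](C)=O`. The same two acetyl groups stand on N4, and a methyl group takes the place of the amino group. That is the one change, and it sits directly on a reacting atom.

What has to happen to the bonds? The acetyl carbon C8 leaves N4 and attaches to O2, the carbonyl oxygen of the other acetyl group. C8-O2 forms and N4-C8 breaks; N4-C9 rises to a double bond and C9-O2 drops to a single bond. N4, C8, O2 and C9 form a ring of four atoms at the transition state. The product, `C[C:8](=O)[O:2]/[C:9](C)=[N:4]/N`, still carries the amino group on N4.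

What might you expect from that amino group? The forecaster reasoned that the neighbouring nitrogen would pull on N4 by induction. N4 should then share its lone pair less with the two carbonyls, and that would leave the reactant weaker and N4-C8 easier to break. The forecaster argued that the terminal amino nitrogen would also stabilise the developing carbon-nitrogen double bond by conjugation, which the methyl group could not do. The forecaster expected the amino member to have the lower barrier, and it guessed a size for the gap as well.

Now for the energies: energies are given in electronic energy at ωB97M-V/def2-TZVP//B3LYP-D3(BJ)/def2-SVP in the gas phase, unless something else is named, and a barrier is counted from the minimum at the reactant end of the path. The blind forecast that the amino member would have the lower barrier does not hold: the barrier in electronic energy above the minimum at the reactant end of the path at ωB97M-V/def2-TZVP//B3LYP-D3(BJ)/def2-SVP in the gas phase for the amino member, 38.8 kcal/mol, is higher than that for the methyl member, 36.3 kcal/mol.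

Read the one swap on N4 from member to member. The barrier in electronic energy above the minimum at the reactant end of the path at ωB97M-V/def2-TZVP//B3LYP-D3(BJ)/def2-SVP in the gas phase of the amino member lies 2.5 kcal/mol above that of the methyl member. On the size of that gap, the blind forecast of 4.0 kcal/mol for the gap by which the amino member would lie below the other, both barriers taken in electronic energy above the minimum at the reactant end of the path at ωB97M-V/def2-TZVP//B3LYP-D3(BJ)/def2-SVP in the gas phase, came out 6.5 kcal/mol too large.

Now step inside the two transition states. The changed group stands on N4. The bond to ask about is N4-C8, and then C8-O2. How long is each, and how far has each come? Bond orders are Wiberg bond orders in the IAO basis, at B3LYP-D3(BJ)/def2-SVP. The two members are about the same in the C8-O2 distance, the N4-C8 distance, the share of its change in bond order that C8-O2 has made and the share of its change in bond order that N4-C8 has made, all at the transition state.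

Where on the path does each saddle point stand? The transition state is central in both members.

And where does the step end? The reaction energy in electronic energy between the minima at the two ends of the path at ωB97M-V/def2-TZVP//B3LYP-D3(BJ)/def2-SVP in the gas phase for the methyl member, 18.7 kcal/mol, and that for the amino member, 19.3 kcal/mol, are about the same.

Take one more look, with the method that produced the geometries. The amino member has a barrier of 40.1 kcal/mol in electronic energy above the minimum at the reactant end of the path at B3LYP-D3(BJ)/def2-SVP in the gas phase for the amino member. The methyl member has a barrier of 37.5 kcal/mol in electronic energy above the minimum at the reactant end of the path at B3LYP-D3(BJ)/def2-SVP in the gas phase for the methyl member.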